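Which bonds change when this bridged ring comes apart, and how much does its barrier depend on the kind of calculation?

Let us read the groups off the drawing, atom by atom: `COC(=O)[C:8]1=[C:5](C=O)[C@@H:9]2O[C@H:2]1[CH:7]=[CH:4]2>>COC(=O)[C:8]#[C:5]C=O.o1[cH:9][cH:4][cH:7][cH:2]1`. As drawn, from left to right, this step is a retro-Diels-Alder loss of an alkyne from a 7-oxanorbornadiene to a furan.

C8 carries the methyl ester group and C5 carries the formyl group, and these two carbons are joined by a double bond in the ring. Next to them stand C2, bonded to C8, and C9, bonded to C5. These are the two bridgehead carbons: each bears one hydrogen and is bonded to the bridging oxygen. The reactant's six-membered carbocycle runs through C8, C5, C9, C4, C7 and C2, with that oxygen spanning C9 and C2. The second double bond of the ring is C4-C7, and each of its carbons bears one hydrogen and no other group. C9 and C2 are drawn as stereocentres.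

Now take the changes one bond at a time. C9-C5 breaks, and C2-C8 breaks. These are the two bonds lost, and no bond forms between atoms that were unconnected, so one molecule becomes two. The other four changes are changes of order. C9-C4 rises to a double bond, C7-C2 rises to a double bond, and C4-C7 drops to a single bond. The oxygen, still bonded to C9 and C2, now stands in a five-membered ring, the furan, with one hydrogen on each of its four carbons. C8-C5 rises to a triple bond, which has the ester group on C8 and the formyl group on C5 as its sole substituents. Neither product has a stereocentre as drawn.

Geometries from B3LYP-D3(BJ)/def2-SVP; on them electronic energies in the gas phase, barriers from the reactant at its lowest located minimum. 33.8 kcal/mol at B3LYP-D3(BJ)/def2-SVP, 41.3 kcal/mol at ωB97M-V/def2-TZVP: this step's barrier moves by +7.5 kcal/mol between the two. In its class, 153 steps computed alike, the same change comes to +5.4 kcal/mol in the median and to between +3.9 kcal/mol and +7.1 kcal/mol in eight of ten: this step lies over the upper end of that span. For a next step of this class computed alike: add the class's median to the barrier at B3LYP-D3(BJ)/def2-SVP and allow for 1.7 kcal/mol: so near the sum came to the barrier at ωB97M-V/def2-TZVP in eight of ten or more of these steps. For this step the sum is 39.2 kcal/mol and the barrier at ωB97M-V/def2-TZVP 41.3 kcal/mol: 2.1 kcal/mol apart, outside the allowance.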